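`CC[C:5]1=[CH:9][C@H:1](C)[O:7][C:3](=O)[CH2:4]1`

An ethyl group sits on C5 and a methyl group on C1 in the step `CC[C:5]1=[CH:9][C@H:1](C)[O:7][C:3](=O)[CH2:4]1>>CC[C:5](/[CH:9]=[CH:1]/C)=[CH2:4].O=[C:3]=[O:7]`. The step drawn here, read from left to right, is a retro-hetero-Diels-Alder loss of carbon dioxide from a 3,6-dihydro-2-pyranone to a diene.

What are the molecules on each side? The reactant `CC[C:5]1=[CH:9][C@H:1](C)[O:7][C:3](=O)[CH2:4]1` is a cyclic ester with six atoms in its ring, five carbons and one oxygen. Its ring holds one carbon-carbon double bond, C5=C9. The product side holds two molecules: the open-chain diene `C=C(/C=C/C)CC` and carbon dioxide `O=C=O`.

Which atoms of the ring end up in which molecule? C3 and O7 leave as part of carbon dioxide, along with the carbonyl oxygen on C3. C4, C5, C9 and C1 make up the four-carbon backbone of the diene.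

Which bonds are gone? C4-C3 breaks, and C1-O7 breaks. These are the two ring bonds that tie the carbon dioxide unit to the diene unit.

Which bonds are new? No pair of atoms that stood apart in the reactant is bonded in the products. The change lies in bond orders as drawn: C4-C5 rises to a double bond, C9-C1 rises to a double bond, and O7-C3 rises to a double bond, while C5-C9 drops to a single bond.

What sits at the reacting atoms in the products? C4 is a terminal methylene carbon. C1 carries its methyl group and one hydrogen and is a stereocentre no longer, and the C9-C1 double bond is drawn trans.

Geometries, harmonic frequencies and energies are all computed at B3LYP-D3(BJ)/def2-SVP in the gas phase; a reaction energy here is the product side's energy less the reactant side's, taken between the separate, relaxed molecules of the two sides; the class is one in which one molecule becomes two. A correction of -3.6 kcal/mol leads from this step's reaction energy of 4.1 kcal/mol in electronic energy to 0.5 kcal/mol with zero-point energy.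

Every vibration keeps some energy even at absolute zero, its zero-point energy; two molecules made from one have fewer vibrations together than the one had. Over all 8,144 computed steps in which one molecule becomes two, whatever their class, none larger than 24 non-hydrogen atoms, the corrections have their median at -3.8 kcal/mol; -5.0 kcal/mol to -2.4 kcal/mol holds four in five; for a step whose class is not counted, that gives: electronic reaction energy less 3.8 kcal/mol, margin 1.4 kcal/mol.

Within the class, over 492 counted steps, the correction has its median at -3.6 kcal/mol; -3.9 kcal/mol to -3.3 kcal/mol holds four of five; this step lies inside that range. On a further step of the class the estimate of the reaction energy with zero-point energy is its electronic reaction energy less 3.6 kcal/mol, give or take 0.3 kcal/mol, that range's farthest reach from its median; such a margin covers the correction alone and says nothing of how accurate either reaction energy is.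

On this step the coarser rule gives 0.3 kcal/mol against 0.5 kcal/mol computed: 0.2 kcal/mol apart, inside the coarser rule's margin of 1.4 kcal/mol. The class's rule on this step: 4.1 kcal/mol less 3.6 kcal/mol gives 0.5 kcal/mol, which is the computed value to the tenth; of the two the class's rule lands nearer.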